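`Brc1ccc([C@H:4]2[CH:3]=[CH:8][CH2:6]2)cc1>>Brc1ccc(/[CH:4]=[CH:3]/[CH:8]=[CH2:6])cc1`

`c1ccc(C[C@H:4]2[CH:3]=[CH:8][CH2:6]2)cc1>>c1ccc(C/[CH:4]=[CH:3]/[CH:8]=[CH2:6])cc1`

Taken from left to right as drawn, each of the two reactions is an electrocyclic ring opening of a cyclobutene.

The 4-bromophenyl member and the benzyl member have the same reacting atoms, C3, C4, C6 and C8, and the same changes of bonds. On the left-hand side of each reaction stands a cyclobutene: a four-membered carbon ring with one double bond and one substituent on a saturated ring carbon. In the labelled drawings, C3-C8 is that double bond, C6 is the ring methylene and C4 is the ring carbon bearing the substituent. On the right-hand side of each reaction stands an open-chain diene with a methylene group at one terminus and the substituent at the other. C4-C6 breaks, and the chain on the right-hand side runs C4, C3, C8, C6. C4-C3 rises to a double bond, C8-C6 rises to a double bond, and C3-C8 drops to a single bond. One group is changed, and on both sides of each reaction it sits on C4, an atom whose bonds change. In the 4-bromophenyl member, a benzene ring carbon is bonded directly to C4, and the bromine stands at the ring position opposite. In the benzyl member, a methylene carbon is bonded to C4 and carries the phenyl ring, which places that ring two bonds away from C4.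

A difference of 1.0 kcal/mol or less is too close to call; above that, the lower reaction energy is the more negative or less positive one; both reaction energies are defined alike: the difference between the reactant and the product, each at its lowest located minimum, with the left-hand side subtracted; the same structures, those optimised in the gas phase, are used in both media; the level B3LYP-D3(BJ)/def2-SVP and electronic energy are common to the four reaction energies.

The 4-bromophenyl member's reaction energy in the gas phase amounts to -17.0 kcal/mol, the benzyl member's to -12.9 kcal/mol: a difference of 4.1 kcal/mol, and the 4-bromophenyl member lies lower.

The 4-bromophenyl member has a reaction energy of -17.5 kcal/mol in a conductor-like polarizable continuum model of toluene, the benzyl member one of -13.4 kcal/mol: the 4-bromophenyl member is lower in reaction energy by 4.1 kcal/mol.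

The difference, the benzyl member's reaction energy less the 4-bromophenyl member's, is itself a reaction energy: that of a formal exchange, the benzyl member's reaction run forwards and the 4-bromophenyl member's run backwards.

On going from the gas phase to the conductor-like model of toluene the reaction energy of the 4-bromophenyl member shifts by -0.5 kcal/mol, the one of the benzyl member by -0.5 kcal/mol; the difference is +4.1 kcal/mol both times: unchanged to the tenth.

From 120 reactions of this class 177 pairs were formed and counted: the median sizes are 0.4 kcal/mol for the shift of a reaction energy and 0.2 kcal/mol for the change of a difference; in eight pairs out of ten the change stays at 0.4 kcal/mol or less; for the 114 pairs that can be ranked in the gas phase, the ranking in the conductor-like model of toluene is the same in 108, reversed in none and too close to call in 6; this pair is one of the pairs counted for the class.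

If a further pair from the class is to be judged, take the difference as it stands in the gas phase and use that value in the conductor-like model of toluene: eight pairs out of ten stay within 0.4 kcal/mol; the ranking is kept in 108 of 114 ranked pairs; one reaction energy alone shifts by 0.4 kcal/mol in the median, at least double the 0.2 kcal/mol of a difference; agreement between the two settings is counted; the accuracy of the continuum model is a separate matter.

The rule holds exactly here: the difference is the same to the tenth at both settings; the ranking is the same both times: the 4-bromophenyl member lies lower in the gas phase and in the conductor-like model of toluene.

How often such an estimate holds was counted on some computed cases of the class; for further cases it may hold less often.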